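`[H]/N=[C-:9]\[NH+:8]=[N:7]/C.[CH4:6]`

Two bonds have to be made here, C6-C9 and N7-H6, and one has to be broken, C6-H6. The partners are `[H]/N=[C-]\[NH+]=N/C` and methane, `C`; with labels the step is `[H]/N=[C-:9]\[NH+:8]=[N:7]/C.[CH4:6]>>[H]/N=[C:9](\[NH:8][NH:7]C)[CH3:6]`.

What do the drawn structures say about these atoms? C9 bears a formal negative charge and its neighbour N8 a formal positive one. N8 is drawn with a double bond to N7. Methane gives its carbon C6 to C9 and its hydrogen H6 to N7, and in the product `[H]/N=C(/C)NNC` the link between the two nitrogen atoms is drawn single.

How high is the saddle point of this step? An energy needs a convention, which is this: unless something else is named, an energy here is an electronic energy at B3LYP-D3(BJ)/def2-SVP in the gas phase, and a barrier is counted from the separated molecules. The saddle point and the minima on both sides were optimised at the level named there, and every other level is a single point on those structures. For the geometry's own level the calculation finds a barrier in electronic energy above the separated molecules at B3LYP-D3(BJ)/def2-SVP in the gas phase that comes to 22.0 kcal/mol.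

What remains when the dispersion term is left out of the energy? On the same structures the result is a barrier in electronic energy above the separated molecules at B3LYP/def2-SVP//B3LYP-D3(BJ)/def2-SVP in the gas phase that comes to 25.9 kcal/mol. As for the term itself, at B3LYP-D3(BJ)/def2-SVP, in electronic energy, the D3(BJ) dispersion term lowers the barrier, counted from the separated molecules, by 3.9 kcal/mol.

What does the remaining level, with its other basis set, give for the same climb? The single points yield a barrier in electronic energy above the separated molecules at ωB97M-V/def2-TZVP//B3LYP-D3(BJ)/def2-SVP in the gas phase that comes to 22.4 kcal/mol. Set against the geometry's own level, in electronic energy in the gas phase, the change from B3LYP-D3(BJ)/def2-SVP to ωB97M-V/def2-TZVP//B3LYP-D3(BJ)/def2-SVP moves the barrier, counted from the separated molecules, by 0.4 kcal/mol, which counts as about the same.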